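Start with what sits on and next to the reacting atoms in this reaction: `FC(F)(F)[C:2]1=[C:4](c2ccncc2)[C@H:8]2CC[C@@H:9]1[C:7]2=[O:5]>>[O+:5]#[C-:7].FC(F)(F)[C:2]1=[CH:9]CC[CH:8]=[C:4]1c1ccncc1`. As drawn, from left to right, this step is a cheletropic loss of carbon monoxide from a cyclic ketone to a diene.

What does C2 carry? The trifluoromethyl group. And C4? A pyridyl ring, joined through the carbon para to its nitrogen. C2 and C4 share a double bond in the ketone. Next to them stand C9, bonded to C2, and C8, bonded to C4. Each of these two bridgehead carbons bears one hydrogen, and a bridge of two methylene groups links them. What spans C8 and C9 on the other side? The carbonyl carbon C7, double-bonded to O5.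

The left side is one molecule, a bridged bicyclic ketone with seven ring carbons. The right side holds two molecules. One is carbon monoxide, drawn with a triple bond and formal charges, plus on O5 and minus on C7. The other is the diene, whose carbon ring has six members.

Which bonds are gone on the product side? C8-C7 is lost, and C9-C7 is lost, which makes two bonds that break. Does any pair of atoms become bonded that was apart in the ketone? None does. What is new lies in the bond orders as drawn. C8-C4 rises to a double bond, C2-C9 rises to a double bond, and C4-C2 drops to a single bond. C9 and C8 are now the ends of the diene, with C2 and C4 as its inner carbons.

Both levels are run on one set of geometries, from B3LYP-D3(BJ)/def2-SVP; all energies are electronic energies in the gas phase; a reaction energy is the difference between the separate, relaxed molecules of the two sides. At B3LYP-D3(BJ)/def2-SVP this step's reaction energy is 11.9 kcal/mol; at ωB97M-V/def2-TZVP it is 7.6 kcal/mol; that is a shift of -4.3 kcal/mol. Within the class, over 454 counted steps, the shift has a median of -4.6 kcal/mol, eight of ten from -6.5 kcal/mol to -3.4 kcal/mol; this step is among those counted and lies inside that span. For a further step of this class, the class's rule gives its reaction energy at ωB97M-V/def2-TZVP as the one at B3LYP-D3(BJ)/def2-SVP less 4.6 kcal/mol, with a margin of 1.9 kcal/mol, as far as that span reaches from the median; it is the shift's spread that the margin measures: how near either level comes to the true value is another matter. This step by the rule: 11.9 kcal/mol less 4.6 kcal/mol comes to 7.3 kcal/mol; the value computed at ωB97M-V/def2-TZVP is 7.6 kcal/mol; 0.3 kcal/mol apart, inside the margin.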